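`Fc1c(F)c(F)c([C:10]2=[CH:4][C:2](=[O:3])[C:5](=[O:6])[O:9]2)c(F)c1F`

On the ring carbon C10 sits a pentafluorophenyl group, on its neighbour C4 a single hydrogen, and the adjacent ring carbons C2 and C5 each carry a carbonyl oxygen, O3 and O6, in the reaction as drawn: `Fc1c(F)c(F)c([C:10]2=[CH:4][C:2](=[O:3])[C:5](=[O:6])[O:9]2)c(F)c1F>>Fc1c(F)c(F)c([C:10]([CH:4]=[C:2]=[O:3])=[O:9])c(F)c1F.[C-:5]#[O+:6]`.

As drawn, from left to right, this step is a loss of carbon monoxide from a furan-2,3-dione to an alpha-oxoketene.

The reactant, `[O:3]=[C:2]1[CH:4]=[C:10](c2c(F)c(F)c(F)c(F)c2F)[O:9][C:5]1=[O:6]`, is one molecule built on a five-membered ring of four carbons and one oxygen. The ring oxygen O9 is bonded to the carbonyl carbon C5 as in an ester, and C5 is joined directly to the ketone carbon C2, so the two carbonyl groups stand side by side. The product side holds two molecules, the open-chain `[O:3]=[C:2]=[CH:4][C:10](=[O:9])c1c(F)c(F)c(F)c(F)c1F` and `[C-:5]#[O+:6]`. Two bonds break, O9-C5 and C5-C2: the first opens the ring, and the second separates C5 with its oxygen O6 from the chain. The product side has no bond between two atoms that are unbonded in the reactant; the remaining differences lie in bonds already present. O9-C10 rises to a double bond, which makes C10 a ketone carbon bearing the pentafluorophenyl group. C4-C10 drops to a single bond, and C2-C4 rises to a double bond. The ketene group of the open-chain product is the chain of C4, C2 and O3. C5-O6, a double bond in the ring, is drawn as a triple bond in the small product, with a formal negative charge on C5 and a formal positive charge on O6.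

In this class one molecule becomes two; geometries, harmonic frequencies and energies are all computed at B3LYP-D3(BJ)/def2-SVP in the gas phase; for both reaction energies the reactant side's energy is taken off the product side's: a difference between the separate, relaxed molecules of the two sides. A correction of -4.3 kcal/mol leads from this step's reaction energy of 20.3 kcal/mol in electronic energy to 16.0 kcal/mol with zero-point energy. The correction is a change in zero-point energy, the energy that every vibration keeps even at absolute zero: two molecules made from one have fewer vibrations together than the one had. Taking every class together, over 8,144 computed steps in which one molecule becomes two, none larger than 24 non-hydrogen atoms, around a median of -3.8 kcal/mol, four in five of the corrections lie from -5.0 kcal/mol to -2.4 kcal/mol; for any such step of a class not counted here: take 3.8 kcal/mol off its electronic reaction energy; margin 1.4 kcal/mol. In this class by itself 350 steps are counted: a median correction of -4.3 kcal/mol, with four in five from -4.5 kcal/mol to -3.9 kcal/mol; the step told here stands inside that range. The reaction energy with zero-point energy of a further step of this class is estimated by its electronic reaction energy less 4.3 kcal/mol, the margin being 0.4 kcal/mol (how far that range reaches from its median); the two margins come from how far the corrections scatter; the error of the level itself is in neither. Worked on this step, the rule by the count of molecules gives 16.5 kcal/mol; computed: 16.0 kcal/mol; 0.5 kcal/mol apart, inside the count's margin of 1.4 kcal/mol. With the class's median, 20.3 kcal/mol less 4.3 kcal/mol, the estimate for this step, 16.0 kcal/mol, meets the computed value to the tenth; here the class's rule comes nearer. With the geometries unchanged, a better level, ωB97M-V/def2-TZVP, gives this step an electronic reaction energy of +11.8 kcal/mol.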